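In the reaction `CC[C:6]#[N+:7][CH2-:4].C[C:2](C)=[CH:3]OC(F)(F)F>>CC[C:6]1=[N:7][CH2:4][C@@H:3](OC(F)(F)F)[C:2]1(C)C`, two bonds have to be made, C6-C2 and C4-C3, and none has to be broken. The step drawn here, read from left to right, is a 1,3-dipolar cycloaddition of a nitrile ylide to an alkene. The nitrile ylide `[CH2-:4][N+:7]#[C:6]CC` has a chain of three reacting atoms, C6, N7 and C4. C6 carries an ethyl group and is triply bonded to N7, which bears the formal positive charge. C4 is a methylene end, bonded to N7, and bears the formal negative charge. The alkene `C[C:2](C)=[CH:3]OC(F)(F)F` has its double bond between C2 and C3. C2 carries two methyl groups; C3 carries one hydrogen and a trifluoromethoxy group, attached through its oxygen. The product `CC[C:6]1=[N:7][CH2:4][C@@H:3](OC(F)(F)F)[C:2]1(C)C` is a cyclic imine, a five-membered ring of one nitrogen and four carbons. The new bond C6-C2 joins the ethyl-bearing carbon to the carbon with the two methyl groups, and the new bond C4-C3 joins the methylene end to the carbon bearing the oxygen. C2-C3 drops to a single bond. The triple bond of the ylide appears on the product side as the carbon-nitrogen double bond of the ring, and neither formal charge remains. C3, drawn with a defined configuration, is the one stereocentre of the product. A reaction energy is the difference between the separate, relaxed molecules of the two sides; the two levels differ in how the energy is computed, not in the structures: the geometries are those of B3LYP-D3(BJ)/def2-SVP; all energies are electronic energies in the gas phase. The reaction energy of this step is -60.6 kcal/mol at B3LYP/def2-SVP, -70.1 kcal/mol at B3LYP-D3(BJ)/def2-SVP: the reaction energy shifts by -9.5 kcal/mol. In this class, with 262 steps counted, the median shift is -7.4 kcal/mol, with eight of ten between -9.0 kcal/mol and -6.1 kcal/mol; this step, one of those counted, lies under that span. For a further step of this class, take 7.4 kcal/mol off the value at B3LYP/def2-SVP, and the result estimates that step's reaction energy at B3LYP-D3(BJ)/def2-SVP; 1.6 kcal/mol is the margin, as far as that span reaches from the median; such a margin covers the move from one level to the other and says nothing of the error left at the second. For this step the rule yields -60.6 kcal/mol less 7.4 kcal/mol, that is -68.0 kcal/mol, where B3LYP-D3(BJ)/def2-SVP gives -70.1 kcal/mol; the two values lie 2.1 kcal/mol apart, outside the margin. This step's reaction energy is better taken from ωB97M-V/def2-TZVP, which on the same geometries gives -77.6 kcal/mol.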